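`C[C:9](/[CH:5]=[C:1](/Cl)[CH:7]=[CH2:8])=[C:2]=O`

Notes to self on one ring closure, read from the structures forward. The reactant is an open chain of six carbons with C2 at one end and C8 at the other. C2 is the central carbon of the ketene unit: it carries the oxygen by a double bond and is double-bonded to C9 on its other side. C9 carries a methyl group and is joined by a single bond to C5. C5 has a hydrogen and a double bond to C1. C1 carries the chlorine and is joined by a single bond to C7. C7 has a hydrogen and a double bond to C8, and C8 is a bare methylene end with two hydrogens.

The step as drawn: `C[C:9](/[CH:5]=[C:1](/Cl)[CH:7]=[CH2:8])=[C:2]=O>>C[C:9]1=[CH:5][C:1](Cl)=[CH:7][CH2:8][C:2]1=O`.

The step drawn here, read from left to right, is a six-electron ring closure of a dienylketene to a cyclohexa-2,4-dienone.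

On the right the chain has become a six-membered ring. The oxygen stays on C2, the methyl group on C9 and the chlorine on C1. C8 is now a methylene group in the ring, between C7 and C2.

Bond by bond, from the drawing: C2-C8 forms and closes the ring. C2-C9 drops to a single bond. C5-C1 drops to a single bond. C7-C8 drops to a single bond. C9-C5 rises to a double bond. C1-C7 rises to a double bond.

Things to pin down along the path: the place of the transition state, its height, and what happens at C2-C8.

Conventions for everything below: barriers are counted from the minimum at the reactant end of the path; unless something else is named they are given in electronic energy, in the gas phase, at B3LYP-D3(BJ)/def2-SVP. Also, the charges are IAO charges and the bond orders are of Wiberg's kind, in the IAO basis.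

Start with C2 and C8, the two ends of the chain. 5% into the stretch of the path in which the bonds change, the electronic energy at B3LYP-D3(BJ)/def2-SVP in the gas phase stands at 3.9 kcal/mol above the minimum at the reactant end of the path; C2-C8 is 2.58 Å long (bond order 0.07).

Where does the transition state lie? The transition state lies at 38% of the stretch of the path in which the bonds change.

How high is that saddle point? The calculation gives a barrier of 7.4 kcal/mol in electronic energy above the minimum at the reactant end of the path at B3LYP-D3(BJ)/def2-SVP in the gas phase, and beside it stands a barrier of 10.8 kcal/mol in electronic energy above the minimum at the reactant end of the path at ωB97M-V/def2-TZVP//B3LYP-D3(BJ)/def2-SVP in the gas phase.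

How far has the bond change come there? Judged by how far the bond change has come at the transition state, 26% (under 40% early, over 60% late), the transition state is early; the per cent of the stretch says where it lies on the way, which is another measure.

And where along the stretch is C2-C8 half changed? C2-C8 is half changed at 54% of the stretch of the path in which the bonds change.

The path runs in one stage.

Next stop, same bond, C2-C8. 51% into the stretch of the path in which the bonds change, the electronic energy at B3LYP-D3(BJ)/def2-SVP in the gas phase stands at 5.6 kcal/mol above the minimum at the reactant end of the path; C2-C8 is 2.11 Å long (bond order 0.44).

At 51% of that stretch the path is not yet at its end: the energy there lies 39.4 kcal/mol above the minimum at the product end of the path. The step carries a reaction energy of -33.8 kcal/mol in electronic energy between the minima at the two ends of the path at B3LYP-D3(BJ)/def2-SVP in the gas phase.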